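How does the allyl chain get from the oxygen onto the ring in this ether, and how high is the climb?

Start with what the drawing shows. The ether `[CH2:2]=[CH:1][CH2:7][O:3][c:10]1cc[c:5](-c2c(F)c(F)c(F)c(F)c2F)[cH:9][cH:6]1` has a benzene ring with two substituents across from each other. C10 carries the oxygen O3, and C5 carries the pentafluorophenyl group. Next to C10 sits C6, which bears a hydrogen, and next to C6 sits C9, which is bonded to C5. The allyl chain hangs on the oxygen: O3 is bonded to the methylene carbon C7, C7 to C1, and C1 is double-bonded to the terminal carbon C2. The product is `[CH2:7]=[CH:1][CH2:2][C@H:6]1[CH:9]=[C:5](c2c(F)c(F)c(F)c(F)c2F)C=C[C:10]1=[O:3]`, a six-membered ring ketone in which C6 carries the chain through C2.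

Compare the two drawings and the changes can be read off. C6-C2 forms and O3-C7 breaks. C10-O3 rises to a double bond, so O3 becomes a carbonyl oxygen. In the chain, C7-C1 rises to a double bond and C1-C2 drops to a single bond. In the ring, C6-C10 and C6-C9 drop to single bonds, and C9-C5 rises to a double bond. The calculated transition state is a boat: six of the eight labelled atoms form its ring, and a bond that changes lies outside it.

What would one expect from these structures? The forecaster expected the ring to pay for giving up its aromatic bonding on the way to the ketone. It reasoned that the pentafluorophenyl group would make C6 a poorer nucleophile. It reasoned that the same group would ease the negative charge building up as the carbon-oxygen bond lengthened. The forecaster concluded that these two effects would roughly cancel, leaving a barrier near that of the unsubstituted parent. A boat should cost more than a chair would. The forecaster judged O3-C7 to be the weaker and more polar bond. It reasoned that this bond would stretch first and that C6-C2 would form as the ring lost its aromatic bonding. The forecaster pictured one transition state on a path in one stage. It expected that transition state to be central by the progress of the bond changes.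

Now to the calculation. Throughout what comes, energies are given in electronic energy at B3LYP-D3(BJ)/def2-SVP in the gas phase, unless something else is named, and a barrier is counted from the minimum at the reactant end of the path. For the bonds, the charges are IAO charges and the bond orders are of Wiberg's kind, in the IAO basis.

Two bonds carry the shift, the new one at C6 and the old one at O3, so watch those. 50% into the stretch of the path in which the bonds change, the electronic energy at B3LYP-D3(BJ)/def2-SVP in the gas phase stands at 37.1 kcal/mol above the minimum at the reactant end of the path; C6-C2 is 2.34 Å long (bond order 0.28), O3-C7 is 2.17 Å long (0.29).

Where does the transition state lie? The transition state comes at 55% of the stretch of the path in which the bonds change. The blind forecast that the transition state would be central holds: judged by how far the bond changes have come, the transition state is central.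

The climb to that transition state is a 37.3 kcal/mol barrier in electronic energy above the minimum at the reactant end of the path at B3LYP-D3(BJ)/def2-SVP in the gas phase. Beside it stands a 44.5 kcal/mol barrier in electronic energy above the minimum at the reactant end of the path at ωB97M-V/def2-TZVP//B3LYP-D3(BJ)/def2-SVP in the gas phase. The blind forecast of 36.0 kcal/mol for the barrier in electronic energy above the minimum at the reactant end of the path at B3LYP-D3(BJ)/def2-SVP in the gas phase came out 1.3 kcal/mol too low, which counts as a hit.

Do the two bonds change together or one after the other? O3-C7 is half changed at 35% of the stretch of the path in which the bonds change, and C6-C2 is half changed at 66% of that stretch. At the transition state, O3-C7 is further along than C6-C2. The blind forecast that O3-C7 would change before C6-C2 along the path holds: along the path O3-C7 changes before C6-C2.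

Now walk on to the product end of the stretch and look again at the same two bonds. 99% into the stretch of the path in which the bonds change, the electronic energy at B3LYP-D3(BJ)/def2-SVP in the gas phase stands at 24.0 kcal/mol above the minimum at the reactant end of the path; C6-C2 is 1.68 Å long (bond order 0.86), O3-C7 is 2.59 Å long (0.02).

That leaves the shape of the whole path. The blind forecast that the path would run in one stage holds: the path has a single stage.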